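Let us start at the board with the two partners as drawn, and put the substituents in their places before we talk about anything else. On the left we have the nitrone `C/[CH:1]=[N+:6](/C)[O-:2]`. Its carbon C1 carries one methyl group and one hydrogen and is double-bonded to N6. N6 carries a second methyl group and a formal positive charge, and O2, bonded to N6, carries the formal negative charge. On the right we have the alkyne `C1COC(C[C:5]#[CH:3])O1`. C3 is the terminal carbon and bears a hydrogen, while C5 is the internal carbon and bears a methylene group. That methylene is where our attention belongs, because the group attached to it is what we vary.

Written out for the 1,3-dioxolan-2-yl member, the step is `C/[CH:1]=[N+:6](/C)[O-:2].C1COC(C[C:5]#[CH:3])O1>>C[C@H:1]1[N:6](C)[O:2][CH:3]=[C:5]1CC1OCCO1`. We read two new bonds from the drawing, C1-C5 and O2-C3, and both form in the same step. C1-N6 drops to a single bond, and the triple bond between C5 and C3 becomes a double bond. The nitrone stays the same in all four members, and so do the two alkyne carbons.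

Now let us walk along the chain on C5. In the 1,3-dioxolan-2-yl member, the methylene carries a ring carbon bonded to two ring oxygens, in a ring of five atoms. The acetoxymethyl member, `[CH:3]#[C:5]CCOC(C)=O`, has a second methylene, and this one bears the ester oxygen. In the isopropoxy member, `[CH:3]#[C:5]COC(C)C`, the methylene on C5 is bonded directly to an oxygen, which carries the isopropyl group. The (methoxycarbonyl)methyl member, `[CH:3]#[C:5]CCC(=O)OC`, also has a second methylene, but this one bears the carbonyl carbon of a methyl ester. We can sort these into two pairs. The acetoxymethyl and (methoxycarbonyl)methyl members each hold an ester group behind two methylenes, joined through oxygen in one and through carbon in the other. The 1,3-dioxolan-2-yl and isopropoxy members have one methylene between C5 and the part that holds their oxygens. In all four, a saturated methylene stands next to C5.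

Before we touch a number, we ask what the structures alone might lead one to expect. The forecaster reasoned that the chain would act on the alkyne by inductive withdrawal through the saturated spacer. The forecaster argued that such withdrawal would make the alkyne a better partner for the nitrone and would lower the barrier. The forecaster judged that the carbon with two oxygens would pull hardest, and that the 1,3-dioxolan-2-yl member would have the lowest barrier. The isopropoxy member should come next, with a single oxygen one methylene from C5. The acetoxymethyl member should come third, with its ester oxygen two methylenes from C5. The (methoxycarbonyl)methyl member should stand highest, with its oxygens further out still.

We need energies now. The setting, unless another is named: electronic energy, ωB97M-V/def2-TZVP//B3LYP-D3(BJ)/def2-SVP, the gas phase, with a barrier measured from the separated molecules. For the four barriers, the blind forecast that the barriers would rise in the order the 1,3-dioxolan-2-yl member, the isopropoxy member, the acetoxymethyl member and the (methoxycarbonyl)methyl member does not hold: in rising order of the barrier in electronic energy above the separated molecules at ωB97M-V/def2-TZVP//B3LYP-D3(BJ)/def2-SVP in the gas phase: the isopropoxy member, 12.8 kcal/mol; the acetoxymethyl member, 14.8 kcal/mol, and the 1,3-dioxolan-2-yl member, 15.6 kcal/mol, and the (methoxycarbonyl)methyl member, 15.8 kcal/mol, about the same. That spread amounts to a range of 3.0 kcal/mol between the lowest and the highest value of the barrier in electronic energy above the separated molecules at ωB97M-V/def2-TZVP//B3LYP-D3(BJ)/def2-SVP in the gas phase in the series.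

Which other quantity can we put beside these barriers? We begin with the reaction energy. In rising order of the reaction energy in electronic energy between the separate, relaxed molecules of the two sides at ωB97M-V/def2-TZVP//B3LYP-D3(BJ)/def2-SVP in the gas phase: the isopropoxy member, -50.0 kcal/mol; the 1,3-dioxolan-2-yl member, -48.7 kcal/mol, and the (methoxycarbonyl)methyl member, -48.1 kcal/mol, about the same; the acetoxymethyl member, -47.0 kcal/mol.

Let us leave the two ends of the path and go to the saddle point. In every member the reacting atoms form a ring of five atoms at the transition state. How far apart do the new partners stand there? The optimised structures have lengths of 2.21 Å for C1-C5 and 2.11 Å for O2-C3 at the transition state of the 1,3-dioxolan-2-yl member and lengths of 2.18 Å for C1-C5 and 2.08 Å for O2-C3 at the transition state of the acetoxymethyl member. The other two pairs of the series come with lengths of 2.21 Å for C1-C5 and 2.10 Å for O2-C3 at the transition state of the isopropoxy member and lengths of 2.23 Å for C1-C5 and 2.07 Å for O2-C3 at the transition state of the (methoxycarbonyl)methyl member.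

Distances are one measure, and bonding is another. By bond order is meant the Wiberg bond order in the IAO basis, at B3LYP-D3(BJ)/def2-SVP. Taking the members in the same sequence, on average the two forming bonds stand at 31% of their change in bond order at the transition state of the 1,3-dioxolan-2-yl member, and on average the two forming bonds stand at 33% of their change in bond order at the transition state of the acetoxymethyl member. Moving on, on average the two forming bonds stand at 31% of their change in bond order at the transition state of the isopropoxy member, and on average the two forming bonds stand at 32% of their change in bond order at the transition state of the (methoxycarbonyl)methyl member.

How evenly do the two new bonds grow? The calculation assigns a synchronicity of 0.94 at the transition state of the 1,3-dioxolan-2-yl member and a synchronicity of 0.96 at the transition state of the acetoxymethyl member. Beside those we write a synchronicity of 0.97 at the transition state of the isopropoxy member and a synchronicity of 0.96 at the transition state of the (methoxycarbonyl)methyl member. Three of the members can be stated bond against bond. At the transition state of the 1,3-dioxolan-2-yl member, C1-C5 and O2-C3 are about equally far along. At the transition state of the isopropoxy member, C1-C5 and O2-C3 are about equally far along. C1-C5 and O2-C3 are about equally far along at the transition state of the (methoxycarbonyl)methyl member. One last entry goes on the board for the position of the saddle point along the path. The transition state is early in all four members.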